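`[CH:1]#[N+:9][CH2-:3].O=[N+]([O-])c1ccc([C:5]#[CH:8])cc1>>O=[N+]([O-])c1ccc([C:5]2=[CH:8][CH2:3][N:9]=[CH:1]2)cc1`

`[CH:1]#[N+:9][CH2-:3].COC[C:5]#[CH:8]>>COC[C:5]1=[CH:8][CH2:3][N:9]=[CH:1]1`

One class holds both reactions shown: taken from left to right as drawn, either one is a 1,3-dipolar cycloaddition of a nitrile ylide to an alkyne.

The 4-nitrophenyl member and the methoxymethyl member differ in a single group, the one on C5: a 4-nitrophenyl group, joined through a ring carbon, in the 4-nitrophenyl member, and a methoxymethyl group, joined through its methylene carbon, in the methoxymethyl member. The left-hand side of each reaction holds two molecules. One is the nitrile ylide common to both members, a chain running from C1 through N9 to C3, with a positive formal charge on N9 and a negative one on C3. The other is an alkyne whose triple bond joins C5 to C8, with a hydrogen on C8. The right-hand side of each reaction is one molecule with a five-membered ring. That ring runs from C5 through C8, C3, N9 and C1 back to C5. Its new bonds are C1-C5 and C3-C8. C5-C8 is a double bond on the right-hand side, and the carbon-nitrogen triple bond of the ylide has become a double bond. Both formal charges are gone. The changed group stands directly on C5 on both sides, an atom whose bonds change: on an alkyne carbon on the left, on a ring carbon on the right.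

Reactants and products keep the structures optimised at B3LYP-D3(BJ)/def2-SVP, at whichever level their energy is computed; neither the kind of energy nor the medium changes: each number is an electronic reaction energy in the gas phase; reaction energies are ranked with their signs, the more negative being the lower, and not ranked at 1.0 kcal/mol or less apart; right-hand side less left-hand side, taken between the separate, relaxed molecules of the two sides: that is either member's reaction energy.

For the reaction energy at B3LYP/def2-SVP the calculation returns -86.5 kcal/mol for the 4-nitrophenyl member and -88.3 kcal/mol for the methoxymethyl member; the difference comes to 1.8 kcal/mol, and the lower value belongs to the methoxymethyl member.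

Taken at B3LYP-D3(BJ)/def2-SVP, the reaction energy is -92.3 kcal/mol in the 4-nitrophenyl member's case and -93.7 kcal/mol in the methoxymethyl member's: the methoxymethyl member is lower in reaction energy by 1.4 kcal/mol.

The difference, the methoxymethyl member's reaction energy less the 4-nitrophenyl member's, is itself a reaction energy: that of a formal exchange, the methoxymethyl member's reaction run forwards and the 4-nitrophenyl member's run backwards.

From B3LYP/def2-SVP to B3LYP-D3(BJ)/def2-SVP, -5.8 kcal/mol is the shift of the 4-nitrophenyl member's reaction energy and -5.4 kcal/mol that of the methoxymethyl member's; the difference reads -1.8 kcal/mol at B3LYP/def2-SVP and -1.4 kcal/mol at B3LYP-D3(BJ)/def2-SVP and so changes by 0.4 kcal/mol.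

Within the class (330 counted pairs from 305 reactions), one reaction energy shifts by 7.0 kcal/mol and a pair's difference by 0.7 kcal/mol (median sizes); in eight pairs out of ten the difference changes by 1.4 kcal/mol at most; a lower member is named at B3LYP/def2-SVP in 218 pairs; at B3LYP-D3(BJ)/def2-SVP that member stays lower in 161, gives way in 1, and the call is too close in 56; this pair is one of the pairs counted for the class.

For one more pair from the class, the difference at B3LYP/def2-SVP is kept as the estimate at B3LYP-D3(BJ)/def2-SVP, with 1.4 kcal/mol either way covering eight cases out of ten; the ranking is kept in 161 of 218 ranked pairs; for a single reaction energy the median shift is 7.0 kcal/mol: at least twice a difference's 0.7 kcal/mol; agreement between the two settings is counted; the accuracy of either level is a separate matter.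

In this pair the difference changes by 0.4 kcal/mol, within the rule's 1.4 kcal/mol; and the methoxymethyl member keeps the lower reaction energy from B3LYP/def2-SVP to B3LYP-D3(BJ)/def2-SVP.

How often such an estimate holds was counted on some computed cases of the class; for further cases it may hold less often.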